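I start where the forecaster started. The forecaster pictured a cyclic exchange in which one partner hands over a hydrogen while an ethyl group travels the other way. Let me fix the names before going on: partner A is `C[CH2:6][N:5](C)[C-:9]=[NH2+]`, which bears N5, C6 and C9, and partner B is `C#[CH:3]`, which bears C3 and H3. The whole change reads `C[N:5]([C-:9]=[NH2+])[CH2:6]C.C#[CH:3]>>C/[N:5]=[CH:9]\N.C#[C:3][CH2:6]C`.

I read the drawing. C9 carries a formal negative charge and sits between two nitrogens. C6 is the methylene of the ethyl group on N5. H3 sits on C3 of the alkyne. C9-H3 forms and C3-H3 breaks. C6-C3 forms and C6-N5 breaks. That is the bookkeeping. The reacting atoms form a ring of five at the saddle point.

Now the forecaster's reasoning. The forecaster thought C9 should be strongly basic, so that it would take the alkyne hydrogen readily. The forecaster judged the cleavage at C6 to be the hard part. It reasoned that a substitution at a saturated carbon, with incoming and leaving atoms tied into a small ring, would force poor angles at C6. The forecaster argued that the products should be much more stable than the charged starting material, and that this would keep the barrier from being enormous. A high barrier was therefore expected. For the geometry, the forecaster assumed that the hydrogen transfer would wait for the alkyl motion, so that C3-H3 should be stretched only part of the way. It reasoned that C6 would sit roughly midway between N5 and C3, with the bond to nitrogen substantially broken. Weighing these motions against a strongly downhill change, the forecaster concluded that the transition state would be central.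

Now I need the height. One convention to begin with: energies are given in electronic energy at M06-2X/def2-TZVP//B3LYP-D3(BJ)/def2-SVP in the gas phase, unless something else is named, and a barrier is counted from the complex of the two partners. The climb comes out as a 75.2 kcal/mol barrier in electronic energy above the complex of the two partners at M06-2X/def2-TZVP//B3LYP-D3(BJ)/def2-SVP in the gas phase. On that figure, the blind forecast of 48.0 kcal/mol for the barrier in electronic energy above the complex of the two partners at M06-2X/def2-TZVP//B3LYP-D3(BJ)/def2-SVP in the gas phase was 27.2 kcal/mol too low. The other end of the path comes with a reaction energy in electronic energy between the minima at the two ends of the path at M06-2X/def2-TZVP//B3LYP-D3(BJ)/def2-SVP in the gas phase that comes to -28.8 kcal/mol.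

Next, the hydrogen. I commit to one bond at a time. The path starts with C3-H3 measuring 1.10 Å at the reactant end of the path, and the optimised saddle point has C3-H3 measuring 1.84 Å at the transition state. The forecast of 1.30 Å for C3-H3 was 0.54 Å too short. The receiving side shows C9-H3 measuring 1.12 Å.

Then the ethyl group. The starting structure has C6-N5 measuring 1.46 Å at the reactant end of the path, and the saddle point shows C6-N5 measuring 2.12 Å at the transition state. For this bond, the forecast of 2.05 Å for C6-N5 was 0.07 Å too short, which counts as a hit. The new carbon-carbon contact appears as C6-C3 measuring 2.32 Å.

How far has each bond come? I need a definition here: by bond order is meant the Wiberg bond order in the IAO basis, by charge the IAO charge, at B3LYP-D3(BJ)/def2-SVP. On the hydrogen side, C3-H3 stands at 86% of its change in bond order at the transition state, and C9-H3 stands at 86% of its change in bond order. On the ethyl side, C6-N5 stands at 61% of its change in bond order, and C6-C3 stands at 40% of its change in bond order. As for the sequence, along the path C3-H3 changes before C6-N5. The forecaster's guess that the hydrogen transfer would wait for the alkyl motion does not hold. Over the whole set, the four forming and breaking bonds have made 68% of their change in bond order on average at the transition state. That leaves the place of the saddle point on the path: the blind forecast that the transition state would be central does not hold: this is a late transition state.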